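`Br[C:2]([CH:3]=[CH2:1])=[CH2:6].c1cc(C[CH:8]=[O:7])ccn1`

One group is swapped: the substituent on C2 of the diene is bromo in one member and methoxy in the other, and nothing else differs. The bromo diene is `C=CC(=C)Br`, the methoxy diene is `C=CC(=C)OC`, and both meet the same aldehyde, `O=CCc1ccncc1`. Labelled, the bromo reaction reads `Br[C:2]([CH:3]=[CH2:1])=[CH2:6].c1cc(C[CH:8]=[O:7])ccn1>>Br[C:2]1=[CH:3][CH2:1][C@H:8](Cc2ccncc2)[O:7][CH2:6]1`.

Going through the drawing: C1 of the diene bonds to the carbonyl carbon C8, C6 bonds to the carbonyl oxygen O7, and a ring of six atoms closes. C1-C3, C2-C6 and C8-O7 each drop to a single bond, and C3-C2 rises to a double bond. The swapped group sits on C2, an atom that gains no new partner. C2 is directly bonded to C6, one end of the diene. C1, the other end, is joined to C2 through C3.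

Open questions for the pair: how high is the barrier in each member? How evenly do the two new bonds form in each? What charge sits on C6, the reacting atom beside the swapped group?

Convention for these notes: the setting, unless another is named: electronic energy, ωB97M-V/def2-TZVP//B3LYP-D3(BJ)/def2-SVP, the gas phase, with a barrier measured from the separated molecules. The members are compared by their exo transition states, and the endo ones are left out. Now the swap itself: from the bromo member to the methoxy member the barrier in electronic energy above the separated molecules at ωB97M-V/def2-TZVP//B3LYP-D3(BJ)/def2-SVP in the gas phase goes up by 3.6 kcal/mol, from 25.4 kcal/mol to 29.0 kcal/mol.

On to the two transition states, with one more convention: by bond order is meant the Wiberg bond order in the IAO basis, by charge the IAO charge, at B3LYP-D3(BJ)/def2-SVP. The bond beside the swapped group is C6-O7, and its partner is C1-C8. How do these two stand relative to each other? At the transition state of the methoxy member, C1-C8 is further along than C6-O7. For the evenness of the bond changes in the two members, the synchronicity at the transition state of the bromo member, 0.89, is larger than that at the transition state of the methoxy member, 0.81. Across the pair, the two members are about the same in the mean share of their change in bond order that the two forming bonds have made, the charge on C1 and the charge on C8, all at the transition state. As for position along the path, the transition state is central in both members.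

Next, the oxygen end of the C6-O7 contact. The bromo member has O7 with a charge of -0.44 e at the transition state of the bromo member, and the methoxy member has O7 with a charge of -0.46 e at the transition state of the methoxy member.

Then the far side of the step, the finished ring. The bromo member comes to a reaction energy for the bromo member of -30.0 kcal/mol in electronic energy between the separate, relaxed molecules of the two sides at ωB97M-V/def2-TZVP//B3LYP-D3(BJ)/def2-SVP in the gas phase. The methoxy member comes to a reaction energy for the methoxy member of -29.0 kcal/mol in electronic energy between the separate, relaxed molecules of the two sides at ωB97M-V/def2-TZVP//B3LYP-D3(BJ)/def2-SVP in the gas phase.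

Back to the atom beside the swapped group. At C6, the charge on C6 at the transition state of the methoxy member, -0.20 e, is more negative than that at the transition state of the bromo member, -0.13 e. Does the charge on C6 go along with the barrier in this pair?

In this pair the lower barrier in electronic energy above the separated molecules at ωB97M-V/def2-TZVP//B3LYP-D3(BJ)/def2-SVP in the gas phase goes with the less negative charge on C6 at the transition state.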